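Start with the bonds to make and break, by their atom labels, in `C1CC12[CH2:6][N:9]1[CH2:4][C@H:8]21>>C1CC12[CH2:6][C@@H:8]2[N:9]=[CH2:4]`. The class of this step gathers steps that start from one molecule, drawn from two public data sets and recomputed alike, in each of which, as here, a carbon-carbon bond forms, a carbon-carbon bond breaks, a carbon-nitrogen bond breaks and a carbon-nitrogen single bond becomes a double bond. Membership goes by the changing bonds and by which of them share an atom, not by what else the molecule bears; the largest member has 10 non-hydrogen atoms.

C8-C6 is the new bond, C4-C8 and N9-C6 are the two that break, and C4-N9 rises to a double bond. The reactant is a compact molecule of seven heavy atoms, six carbons and one nitrogen, arranged in three rings. N9 and C8 are bonded to each other and belong to two of those rings: a three-membered ring closed by C4, and a four-membered ring closed by C6 and a spiro carbon. That spiro carbon also carries a cyclopropane ring with two methylene groups of its own. N9 bears no hydrogen and has its three bonds to C4, C6 and C8. C4 and C6 are methylene carbons, and C6 is bonded to the spiro carbon. C8 is a stereocentre with one hydrogen, and it is bonded to the spiro carbon as well. At the saddle point the reacting atoms C4, C6, C8 and N9 form a ring of four atoms. The product has a new three-membered carbon ring of C6, C8 and the spiro carbon, which it shares with the cyclopropane. C8 now bears N9 as an imine nitrogen, doubly bonded to C4, a terminal methylene.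

On geometries from B3LYP-D3(BJ)/def2-SVP throughout: electronic energies in the gas phase, with barriers from the minimum at the reactant end of the path. +1.3 kcal/mol: by so much this step's barrier moves from M06-2X/def2-TZVP, 70.2 kcal/mol, to ωB97M-V/def2-TZVP, 71.5 kcal/mol. That move has a median of -0.3 kcal/mol in its class (162 steps computed alike) and runs from -1.4 kcal/mol to +1.0 kcal/mol in eight of ten: this step lies over the upper end of that span. A small median move, -0.3 kcal/mol: the allowance is what to mind; the barrier at ωB97M-V/def2-TZVP of a next step computed alike is estimated by its barrier at M06-2X/def2-TZVP with the class's median added, give or take 1.3 kcal/mol: of the steps counted, eight of ten or more bear that out. If nothing is added, this step's barrier at M06-2X/def2-TZVP is 1.3 kcal/mol off the one at ωB97M-V/def2-TZVP; with the median added the sum reads 69.9 kcal/mol and misses by 1.6 kcal/mol: outside the allowance; on this step the median added makes the miss larger, not smaller. This step belongs to the 162 steps counted.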